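`C[C:2](C)=[S+:7][O-:5].C[C:8]#[C:6]C1CCC1`

What has to happen at C2-C6 and O5-C8 in `C[C:2](C)=[S+:7][O-:5].C[C:8]#[C:6]C1CCC1>>C[C:2]1(C)[S:7][O:5][C:8](C)=[C:6]1C1CCC1`, and which other bonds change as they appear?

The step drawn here, read from left to right, is a 1,3-dipolar cycloaddition of a sulfine (a thiocarbonyl oxide) to an alkyne.

Two bonds form, and both are new on the product side: C2-C6 joins the sulfine carbon to one alkyne carbon, and O5-C8 joins the sulfine oxygen to the other alkyne carbon. No pair of atoms loses its bond altogether. What is gone is part of the multiple bonding: C2-S7, a double bond in the sulfine, drops to a single bond, and C6-C8, a triple bond in the alkyne, is a double bond in the product.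

Now take each molecule in turn. In the sulfine, C2 carries two methyl groups, S7 bears the formal positive charge, and O5 bears the formal negative charge. In the alkyne, C8 carries a methyl group, and C6 carries a cyclobutyl group, a four-membered carbon ring. The product is a single molecule with no formal charges, built on a five-membered ring of three carbons, one oxygen and one sulfur. The ring runs from C2 through S7, O5, C8 and C6, and C6 closes it back onto C2.

One set of geometries, optimised at B3LYP-D3(BJ)/def2-SVP, serves both levels; the energies are electronic, in the gas phase; each reaction energy is taken between the separate, relaxed molecules of the two sides.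

From B3LYP-D3(BJ)/def2-SVP to ωB97M-V/def2-TZVP this step's reaction energy goes from -54.2 kcal/mol to -44.4 kcal/mol, a shift of +9.8 kcal/mol.

Among the 679 steps counted for this class, the shift has its median at +11.6 kcal/mol; +9.0 kcal/mol to +13.7 kcal/mol holds eight of ten; this step is among those counted and lies inside that span.

As to a further step of the class, add 11.6 kcal/mol to the value at B3LYP-D3(BJ)/def2-SVP, and the result estimates that step's reaction energy at ωB97M-V/def2-TZVP, give or take 2.6 kcal/mol, as far as that span reaches from the median; the margin is on the shift between the two levels alone, not on how accurate either level is.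

Applied to this step, the rule turns -54.2 kcal/mol into -42.6 kcal/mol (plus 11.6 kcal/mol); the calculation at ωB97M-V/def2-TZVP has -44.4 kcal/mol, 1.8 kcal/mol away, inside the margin.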